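`O=[c:6]1[o:5][c:1](-c2ccc(-c3ccccn3)o2)[n:8][s:2]1`

What happens to C1-O5 and S2-C6 in `O=[c:6]1[o:5][c:1](-c2ccc(-c3ccccn3)o2)[n:8][s:2]1>>O=[C:6]=[O:5].c1ccc(-c2ccc([C:1]#[N+:8][S-:2])o2)nc1`, and which bonds have to be made in their place?

As drawn, from left to right, this step is a loss of carbon dioxide from a 1,3,4-oxathiazol-2-one to a nitrile sulfide.

Let us start with the ring as drawn. It has five members, which run C1, N8, S2, C6, O5 and back to C1. C6 carries the carbonyl oxygen outside the ring and is joined to S2 on one side and to O5 on the other. C1 stands between O5 and N8, with a double bond to N8 as the ring is drawn, and N8 is joined to S2. The one substituent on this ring stands on C1: a furan ring, attached through the carbon next to the furan oxygen. The other carbon next to that oxygen carries a pyridine ring, attached through the carbon next to the pyridine nitrogen. O5, N8 and S2 carry nothing outside the ring.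

Now to your question. Two bonds break: C1-O5 and S2-C6. No bond forms between atoms that were apart in the reactant. What has to be made is bond order between atoms already joined: C6-O5 rises to a double bond, and C1-N8 rises to a triple bond.

C6 departs with both its oxygens as carbon dioxide. In the other product, C1 still bears the furan ring, N8 has a formal positive charge, and S2, now bound to N8 alone, has a formal negative charge. The reactant has no formal charges.

Gas phase, electronic energies, barriers from the reactant at its lowest located minimum; the geometries come from B3LYP-D3(BJ)/def2-SVP.

The barrier of this step: 42.4 kcal/mol at M06-2X/def2-TZVP; 43.5 kcal/mol at ωB97M-V/def2-TZVP; the move, +1.1 kcal/mol.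

Over 170 steps of the class, computed alike, that change has a median of +1.1 kcal/mol; its middle eight tenths run from +0.7 kcal/mol to +1.2 kcal/mol: this step lies inside that span.

What to allow for on a next step of this class computed alike: 0.4 kcal/mol around the barrier at M06-2X/def2-TZVP with the class's median added, as in eight of ten or more of these steps.

On this step itself 42.4 kcal/mol with the median added gives 43.5 kcal/mol, 0.0 kcal/mol from the 43.5 kcal/mol at ωB97M-V/def2-TZVP: within that allowance; with nothing added the two barriers lie 1.1 kcal/mol apart; this step is one of the 170 steps counted.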